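`CC1(C)C[C@H:3]2[C:7](=O)[O:1][C@@H:8]1[CH:5]=[CH:6]2>>O=[C:7]=[O:1].CC1(C)C[CH:3]=[CH:6][CH:5]=[CH:8]1`

`C[C@@]1([N+](=O)[O-])C[C@@H:3]2[C:7](=O)[O:1][C@H:8]1[CH:5]=[CH:6]2>>O=[C:7]=[O:1].C[C@@]1([N+](=O)[O-])C[CH:3]=[CH:6][CH:5]=[CH:8]1`

One class holds both reactions shown: taken from left to right as drawn, either one is a retro-Diels-Alder loss of carbon dioxide from the bicyclic adduct of a 2-pyrone and an alkene.

One swap separates the two: the methyl member carries two methyl groups on the unlabelled ring carbon bonded to C8, and the nitro member has a nitro group in place of one of those methyl groups. On the left-hand side of each reaction stands a bicyclic lactone with bridgeheads C3 and C8, joined by three bridges: C7 and O1 as the lactone link, C5 and C6 as a carbon-carbon double bond, and a two-carbon bridge made of a methylene and the substituted carbon. On the right-hand side stand two molecules: carbon dioxide, holding C7 and O1, and a six-membered ring with two carbon-carbon double bonds. The bond changes are identical in both reactions. C3-C7 breaks. C8-O1 breaks. C3-C6 rises to a double bond, C5-C8 rises to a double bond, O1-C7 rises to a double bond, and C6-C5 drops to a single bond. On both sides the changed group stands next to C8: the carbon that bears it is bonded to C8, and a methylene lies between that carbon and C3.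

A reaction energy is, for both members, the difference between the separate, relaxed molecules of the two sides, left-hand side subtracted from right-hand side; lower means further towards the negative; at 1.0 kcal/mol or less apart, two reaction energies are too close to call; the four numbers rest on the structures optimised in the gas phase; the level B3LYP-D3(BJ)/def2-SVP and electronic energy are common to the four reaction energies. The methyl member's reaction energy in the gas phase amounts to -3.0 kcal/mol, the nitro member's to -5.8 kcal/mol; the difference comes to 2.8 kcal/mol, and the lower value belongs to the nitro member. In a conductor-like polarizable continuum model of toluene the reaction energy of the methyl member is -1.1 kcal/mol and that of the nitro member -4.2 kcal/mol: a difference of 3.1 kcal/mol, and the nitro member lies lower. The difference, the nitro member's reaction energy less the methyl member's, is itself a reaction energy: that of a formal exchange, the nitro member's reaction run forwards and the methyl member's run backwards. From the gas phase to the conductor-like model of toluene, +1.9 kcal/mol is the shift of the methyl member's reaction energy and +1.6 kcal/mol that of the nitro member's: the difference goes from -2.8 kcal/mol to -3.1 kcal/mol, a change of 0.3 kcal/mol. For this class the count runs over 107 pairs, which draw on 109 reactions: the median shift of a reaction energy is 1.9 kcal/mol in size, the median change of a difference 0.3 kcal/mol; eight in ten differences change by 0.5 kcal/mol or less; of 50 pairs with a lower member in the gas phase, that member is still the lower in the conductor-like model of toluene in 45, the other one in none, and the call is too close in 5; this pair was itself counted for the class. Given a further pair from this class, no correction is applied: the difference in the gas phase is taken over in the conductor-like model of toluene, and eight times out of ten that misses by 0.5 kcal/mol or less; in 45 of the 50 ranked pairs the lower member stays the same; a difference changes by 0.3 kcal/mol in the median, a reaction energy on its own shifts by 1.9 kcal/mol: at least twice as much; agreement between the two settings is counted; the accuracy of the continuum model is a separate matter. Carried over unchanged, this pair's difference would be off by 0.3 kcal/mol, within the 0.5 kcal/mol allowed; the nitro member stays the lower member, in the gas phase and in the conductor-like model of toluene.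

How often such an estimate holds was counted on some computed cases of the class; for further cases it may hold less often.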